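The bonds to make and break can be read from `C=[C:6](C#N)[C:1](=C)[N:3]=[O:7]>>C=[C:6](C#N)[N+:3]([O-:7])=[C:1]=C`: C6-N3 has to form and C1-C6 has to break. Its class: steps of two public data sets, computed anew, in which bonds between the same elements form, break and change their order in the same pattern.

The reactant, `C=[C:6](C#N)[C:1](=C)[N:3]=[O:7]`, is an open-chain diene of four carbons: a methylene end, C1, C6 and the other methylene end, with a carbon-carbon double bond at each end of the chain and C1-C6 as the single bond between them. Each of the two inner carbons holds one substituent. C1 holds a nitroso group, in which N3 is joined to C1 by a single bond and to O7 by a double bond. C6 holds a cyano group. The reactant has no ring and carries no formal charge.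

What has to happen is a shift between neighbours: C6 gives up its bond to C1 and takes up a bond to N3, carrying its methylene and its cyano group along. C1 keeps its own methylene, and N3 keeps O7. At the saddle point C1, C6 and N3 form a three-membered ring, and N3-O7 lies outside it.

The product, `C=[C:1]=[N+:3]([O-:7])[C:6](=C)C#N`, is again an open chain. C6-N3 is the new bond, joining carbon to nitrogen. C1-N3 rises to a double bond, and N3-O7 drops to a single bond. C1 now bears two double bonds, one to its methylene carbon and one to N3. N3 now bears C1, C6 and O7 and a formal plus charge, and O7 bears a formal minus charge.

Gas phase, electronic energies, barriers from the minimum at the reactant end of the path; the geometries come from B3LYP-D3(BJ)/def2-SVP. At B3LYP-D3(BJ)/def2-SVP this step's barrier is 67.5 kcal/mol, at ωB97M-V/def2-TZVP 70.8 kcal/mol: a move by +3.3 kcal/mol. Its class, 33 steps computed alike, has a median of +4.0 kcal/mol for that change, with eight of ten from +2.6 kcal/mol to +5.7 kcal/mol: this step lies inside that span. A next step of this class computed alike: its barrier at B3LYP-D3(BJ)/def2-SVP plus the class's median, give or take 1.7 kcal/mol, is what to expect at ωB97M-V/def2-TZVP: it held in eight of ten or more of these steps. On this step itself 67.5 kcal/mol with the median added gives 71.5 kcal/mol, 0.7 kcal/mol from the 70.8 kcal/mol at ωB97M-V/def2-TZVP: within that allowance; taken as it is, the barrier at B3LYP-D3(BJ)/def2-SVP misses that at ωB97M-V/def2-TZVP by 3.3 kcal/mol; this step is itself among the 33 steps counted.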